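The oxazol-2-yl member: `C1C[N+:2]([O-:4])=[CH:1]C1.c1coc([C:9]#[CH:6])n1>>c1coc([C:9]2=[CH:6][C@H:1]3CCC[N:2]3[O:4]2)n1`. The cyanomethyl member: `C1C[N+:2]([O-:4])=[CH:1]C1.N#CC[C:9]#[CH:6]>>N#CC[C:9]1=[CH:6][C@H:1]2CCC[N:2]2[O:4]1`. Read from left to right, both reactions drawn here are of one class: each is a 1,3-dipolar cycloaddition of a nitrone to an alkyne.

The nitrone is the same molecule in the oxazol-2-yl member and in the cyanomethyl member: a five-membered ring built from N2, C1 and three methylene carbons. N2 carries a formal positive charge and is double-bonded to C1, which bears one hydrogen; O4 sits on N2 with a formal negative charge. The alkyne of each member has a terminal carbon, C6, which bears one hydrogen and is triple-bonded to C9. In both reactions two bonds form, C1-C6 and O4-C9, and no bond is drawn as breaking. C1-N2 drops to a single bond, and C6-C9 is drawn as a double bond in the product. The one group that differs stands directly on C9, an atom that gains a bond. In the oxazol-2-yl member it is a five-membered ring of one oxygen, one nitrogen and three carbons, attached through the ring carbon between its oxygen and nitrogen. In the cyanomethyl member it is a methylene carbon carrying a cyano group. Each product is bicyclic: a new five-membered ring of O4, N2, C1, C6 and C9 shares the C1-N2 bond with the nitrone's ring, and it keeps the group on C9.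

Electronic energy and the level B3LYP-D3(BJ)/def2-SVP hold for every barrier here; one set of geometries, from the gas phase, serves both media; at 1.0 kcal/mol or less a gap counts as too close to call; a barrier means, for both members, the height above the separated molecules. The oxazol-2-yl member's barrier stands at 6.2 kcal/mol and the cyanomethyl member's at 4.3 kcal/mol in the gas phase; the cyanomethyl member's is the lower by 1.9 kcal/mol. For the oxazol-2-yl member the barrier in a conductor-like polarizable continuum model of acetonitrile is 8.1 kcal/mol, for the cyanomethyl member it is 9.0 kcal/mol: 0.9 kcal/mol apart, and so too close to call. From the gas phase to the conductor-like model of acetonitrile the oxazol-2-yl member's barrier moves by +1.9 kcal/mol and the cyanomethyl member's by +4.7 kcal/mol; the gap, the cyanomethyl member's barrier less the oxazol-2-yl member's, goes from -1.9 kcal/mol to +0.9 kcal/mol: a move of 2.8 kcal/mol. Over 266 counted pairs, made of 274 reactions of this class, a single barrier moves by a median of 4.0 kcal/mol, the gap of a pair by a median of 0.4 kcal/mol, signs left aside; eight of ten gaps keep within 0.8 kcal/mol; of the 183 pairs whose gap is called in the gas phase, the order is kept in the conductor-like model of acetonitrile by 162, turned round by 1 and too close to call for 20; the count holds this pair too. Where a further pair of the class comes in, what the gap is in the gas phase serves as the estimate in the conductor-like model of acetonitrile, and 0.8 kcal/mol is what eight of ten keep within; a single barrier is another matter: its median move, 4.0 kcal/mol, is at least twice the gap's, 0.4 kcal/mol; the 0.8 kcal/mol comes from the spread of the gaps' moves and holds nothing of the error of the continuum model. For this pair the gap's move is 2.8 kcal/mol: beyond the 0.8 kcal/mol of eight in ten; and the order that is called in the gas phase cannot be called in the conductor-like model of acetonitrile.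

How often such an estimate holds was counted on some computed cases of the class; for further cases it may hold less often.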